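A: Take the reactant, `C[NH:3][C@@H:9](C)[C@@H:8](N)[C:6]#N`. C9 carries a methyl group and the methylamino nitrogen N3. Its neighbour C8 carries a primary amino group and the cyano carbon C6.

B: And the products are `C/C=C\N` and `CNC#N`. Which bonds have to change?

A: N3-C6 forms, C8-C6 breaks and C9-N3 breaks. Between the drawn structures, C9-C8 rises to a double bond. The four atoms N3, C9, C8 and C6 make up a ring of four atoms at the transition state.

B: What would one say from the drawings alone?

A: A forecaster who saw only the structures expected a four-membered arrangement of this kind to be costly. The forecaster thought the cyano group would make C6 receptive to the lone pair of N3. It reasoned that the amino group on C8 and the methyl group on C9 would steady the emerging double bond. The forecaster judged that the product with the cyano group on nitrogen would gain from the nitrogen lone pair next to that group.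

B: And on the other side of the balance?

A: The forecaster argued that N3 would have to give up C9 while only partly bound to C6. It reasoned that C8-C6 would be costly to break, since it counted this as a strong carbon-carbon bond.

B: What did it picture for the geometry?

A: The forecaster pictured C8-C6 as much stretched at the saddle point. It expected N3-C6 to be still long, since it thought that nitrogen would meet a cyano carbon only at a distance and that the small ring would keep N3 away. The forecaster concluded that the breaking bond to C6 would be further along than the forming one.

B: Then what are the lengths at the saddle point?

A: The calculation gives N3-C6 at 1.48 Å and C8-C6 at 1.68 Å and C9-N3 at 2.12 Å at the transition state.

B: How does that sit with the two distances to C6?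

A: On the forming bond: the forecast of 1.90 Å for N3-C6 came out 0.42 Å too long. On the breaking carbon-carbon bond: the forecast of 2.10 Å for C8-C6 came out 0.42 Å too long.

B: Lengths are one thing. How far has each bond changed?

A: A word on terms: by bond order is meant the Wiberg bond order in the IAO basis, by charge the IAO charge, at B3LYP-D3(BJ)/def2-SVP on the data set's geometries. On the two bonds to C6: N3-C6 has made 72% of its change in bond order at the transition state, and C8-C6 has made 33% of its change in bond order.

B: And the comparison of those two?

A: On that pair: the blind forecast that C8-C6 would be further along than N3-C6 at the transition state does not hold: at the transition state, N3-C6 is further along than C8-C6.

B: What about the other breaking bond?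

A: For the bond from C9 to nitrogen, C9-N3 has made 61% of its change in bond order at the transition state. Between the two breaking bonds, C9-N3 is further along than C8-C6 at the transition state, and the bond order of C9-N3 at the transition state, 0.40, is smaller than that of C8-C6, 0.69.

B: Does the new double bond show?

A: The calculation gives a bond order of 1.15 for C9-C8 at the transition state.

B: Where does the saddle point stand between the two sides?

A: Over the whole set, the three forming and breaking bonds have made 55% of their change in bond order on average, and the saddle point is central.

B: Now the energies. Under what convention?

A: For what comes next, the level is B3LYP-D3/TZVP in the gas phase and the energies are given in electronic energy, unless something else is named; a barrier is counted from the reactant as the data set optimised it on its own. Bond orders and charges are ours, at B3LYP-D3(BJ)/def2-SVP on the geometries of the RGD1 data set; the energies are that set's own, at B3LYP-D3/TZVP; the set assigned the saddle point to this reaction with a trained classifier, and it reports no path followed from it at a DFT level.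

B: How high is the barrier?

A: The calculation gives a barrier in electronic energy at B3LYP-D3/TZVP in the gas phase (above the reactant as the data set optimised it on its own) that comes to 68.7 kcal/mol. On the height: the blind forecast of 58.0 kcal/mol for the barrier in electronic energy at B3LYP-D3/TZVP in the gas phase (above the reactant as the data set optimised it on its own) came out 10.7 kcal/mol too low.

B: How do the two sides compare?

A: The calculation gives a 16.6 kcal/mol reaction energy in electronic energy at B3LYP-D3/TZVP in the gas phase (between the molecules of the two sides, each as the data set optimised it on its own).

B: And the way back?

A: For the back reaction the calculation gives a 52.2 kcal/mol reverse barrier in electronic energy at B3LYP-D3/TZVP in the gas phase (above the separate products, each as the data set optimised it on its own).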